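Trust only what the drawing can vouch for: `CCOC(=O)[C:8]1=[CH:5][CH2:6][S:1][CH:7]=[CH:9]1>>CCOC(=O)/[C:8]([CH:5]=[CH2:6])=[CH:9]/[CH:7]=[S:1]`. The ring on the left holds S1 and five carbons. S1 is bonded to two of them: C6, a saturated methylene carbon, and C7, a carbon with one hydrogen and a double bond to C9. What sits next to C6? C5, which carries one hydrogen and a double bond to C8. The ring's one substituent is the ethyl ester group, and it stands on C8, with C5 between C8 and C6. C8 is also bonded to C9. S1-C6 is the one bond that breaks as drawn. Does anything else change? In the structure on the right, S1-C7 rises to a double bond, C6-C5 rises to a double bond and C8-C9 rises to a double bond, while C5-C8 drops to a single bond and C9-C7 drops to a single bond.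

As drawn, from left to right, this step is a six-electron ring opening of a 2H-thiopyran, in which the bond from sulfur to the saturated ring carbon breaks, to an open-chain thiocarbonyl compound with a cis middle double bond.

The forecaster reasoned that this opening would run as one concerted motion through a single transition state, with no intermediate. It expected the weak pi bond of the thiocarbonyl group to leave the open form above the ring. With the open form lying there, the transition state should resemble it and should come late. The forecaster thought the weak S1-C6 single bond would make stretching cheap, while the poor thiocarbonyl pi bond would make it dear. It expected scant help from the ester on C8. Will the numbers allow any of this?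

Unless something else is named, barriers are counted from the minimum at the reactant end of the path and given in electronic energy, in the gas phase, at B3LYP-D3(BJ)/def2-SVP. Throughout, the bond orders are of Wiberg's kind, in the IAO basis.

What is left of S1-C6 on the way up? At 26% of the stretch of the path in which the bonds change, the electronic energy at B3LYP-D3(BJ)/def2-SVP in the gas phase is 17.1 kcal/mol above the minimum at the reactant end of the path, with S1-C6 at 2.22 Å (bond order 0.79). Where does the transition state lie? The transition state lies at 67% of the stretch of the path in which the bonds change. The bond to check there is again S1-C6: at 67% of the stretch of the path in which the bonds change, the electronic energy at B3LYP-D3(BJ)/def2-SVP in the gas phase is 25.3 kcal/mol above the minimum at the reactant end of the path, with S1-C6 at 2.64 Å (bond order 0.29). The blind forecast that the transition state would be late holds: early or late is judged here by the bond order: the breaking bond has come 77% of its way at the transition state (early under 40%, late over 60%), which makes it late; the place on the way, in per cent of the stretch, is a second measure.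

How high is the climb? The calculation gives a barrier of 33.3 kcal/mol in electronic energy above the minimum at the reactant end of the path at ωB97M-V/def2-TZVP//B3LYP-D3(BJ)/def2-SVP in the gas phase. The path's own profile carries a barrier of 25.3 kcal/mol in electronic energy above the minimum at the reactant end of the path at B3LYP-D3(BJ)/def2-SVP in the gas phase. The blind forecast of 33.0 kcal/mol for the barrier in electronic energy above the minimum at the reactant end of the path at B3LYP-D3(BJ)/def2-SVP in the gas phase proved 7.7 kcal/mol too high.

What remains? From the point at 67% of the stretch of the path in which the bonds change, the energy has 2.3 kcal/mol yet to fall to the minimum at the product end of the path. The step carries a 23.0 kcal/mol reaction energy in electronic energy between the minima at the two ends of the path at B3LYP-D3(BJ)/def2-SVP in the gas phase.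

Does the path pause anywhere between its two minima? The blind forecast that the path would run in one stage holds: the path runs in one stage.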